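`O=[N+:4]([O-])[C@@:6](c1ccco1)(C1CC1)[C:1](=[O:2])[O-:5]`

The question: follow the step drawn below from the reactant end of its path to the product end, and state where the transition state lies, how far the bond change has come there and how high the barrier is.

The reacting carbon C6 carries four groups: the carboxylate carbon C1, the nitro nitrogen N4, a furan ring and a cyclopropyl ring. The furan ring has five ring atoms, one of them oxygen, and the cyclopropyl ring has three carbons. C6 is drawn as a stereocentre in the reactant and as a doubly bonded carbon in the product that holds it. C1 bears O2 and O5, and O5 holds the formal negative charge of the carboxylate group. N4 holds a formal positive charge and bears two oxygens, one of them formally negative.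

The reaction as drawn is `O=[N+:4]([O-])[C@@:6](c1ccco1)(C1CC1)[C:1](=[O:2])[O-:5]>>[O:2]=[C:1]=[O:5].[O-][N+:4]([O-])=[C:6](c1ccco1)C1CC1`. The step drawn here, read from left to right, is a loss of carbon dioxide from a nitroacetate anion. The drawing shows C1-C6 as the one bond that breaks. O5-C1 rises to a double bond in the carbon dioxide, and C6-N4 rises to a double bond in the other product, where the double bond from N4 to oxygen drops to a single bond. That product is an anion with two formally negative oxygens on N4.

The setting, unless another is named: electronic energy, B3LYP-D3(BJ)/ma-def2-SVP (with p functions on hydrogen), a conductor-like polarizable continuum model of water, with a barrier measured from the minimum at the reactant end of the path; the geometries were optimised in that medium too. The charges are IAO charges and the bond orders are of Wiberg's kind, in the IAO basis. The path has a single stage.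

What are the energy and the length of C1-C6 on the climb? Once 48% of the stretch of the path in which the bonds change lies behind, the electronic energy at B3LYP-D3(BJ)/ma-def2-SVP (with p functions on hydrogen) in a conductor-like polarizable continuum model of water has come to 7.8 kcal/mol above the minimum at the reactant end of the path; C1-C6 measures 1.97 Å (bond order 0.50). And where does C1-C6 stand in its own change? C1-C6 has made half of its change by 55% of the stretch of the path in which the bonds change. Where does the transition state lie? The transition state comes at 64% of that stretch. How far has the bond change come at that point? Judged by how far the bond change has come at the transition state, 63% (under 40% early, over 60% late), the transition state is late; the per cent of the stretch says where it lies on the way, which is another measure.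

How high is the barrier? The calculation gives a barrier that comes to 8.9 kcal/mol above the minimum at the reactant end of the path, in electronic energy at B3LYP-D3(BJ)/ma-def2-SVP (with p functions on hydrogen) in a conductor-like polarizable continuum model of water. Beside it stands a barrier that comes to 13.4 kcal/mol above the minimum at the reactant end of the path, in electronic energy at ωB97M-V/def2-TZVP//B3LYP-D3(BJ)/ma-def2-SVP (with p functions on hydrogen) in a conductor-like polarizable continuum model of water.

Which length does C1-C6 reach on the other side of the transition state? Once 97% of the stretch of the path in which the bonds change lies behind, the electronic energy at B3LYP-D3(BJ)/ma-def2-SVP (with p functions on hydrogen) in a conductor-like polarizable continuum model of water has come to 5.2 kcal/mol above the minimum at the reactant end of the path; C1-C6 measures 2.57 Å (bond order 0.05). The point at 97% of that stretch is not the path's end: its energy stands 5.9 kcal/mol above the minimum at the product end of the path. The step as a whole has a reaction energy of -0.7 kcal/mol between the minima at the two ends of the path, in electronic energy at B3LYP-D3(BJ)/ma-def2-SVP (with p functions on hydrogen) in a conductor-like polarizable continuum model of water. On the same geometries the more reliable ωB97M-V/def2-TZVP gives this step a reaction energy of +2.7 kcal/mol. In electronic energy the step is therefore uphill, not downhill.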